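`O[C@@H]1[C@@H]2[O:4][C@@H:2]2[CH2:6]1`

Let me list the bonds. C6-H2 forms. C2-H2 breaks. C6-C2 breaks. That is the whole job as drawn, apart from C2-O4, which rises to a double bond in the product drawing.

I start from `O[C@@H]1[C@@H]2[O:4][C@@H:2]2[CH2:6]1`. C2 is shared by two rings. One is the three-membered ring that holds O4. The other is a four-membered carbon ring that holds C6 and the carbon bearing the hydroxyl group. H2 sits on C2, and C6 is a methylene group right next to it.

Now I move H2 across to its neighbour. C6 takes it and becomes a methyl group. The link between C6 and C2 is given up in the same step, so the four-membered ring opens. The three-membered ring with O4 stays. C2 is left bare, with a formal negative charge, and O4 carries a formal positive charge. I arrive at `O[C@H]([C@@H]1[O+:4]=[C-:2]1)[CH3:6]`.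

At the saddle point, C2, H2 and C6 form a three-membered ring of reacting atoms. C2-O4 lies outside that ring.

The structures of the saddle point and of the minima on both sides were optimised at B3LYP-D3(BJ)/def2-SVP. The other levels are single points on those structures. How high is the barrier? How far does the number differ when I change the level?

I fix the convention now: the level is B3LYP-D3(BJ)/def2-SVP in the gas phase and the energies are given in electronic energy, unless something else is named; a barrier is counted from the minimum at the reactant end of the path.

Shifts come ahead of the barriers themselves. For this saddle point, going from B3LYP-D3(BJ)/def2-SVP to M06-2X/def2-TZVP//B3LYP-D3(BJ)/def2-SVP, in electronic energy in the gas phase, raises the barrier, counted from the minimum at the reactant end of the path, by 5.1 kcal/mol. With the other level, going from B3LYP-D3(BJ)/def2-SVP to ωB97M-V/def2-TZVP//B3LYP-D3(BJ)/def2-SVP, in electronic energy in the gas phase, raises the barrier, counted from the minimum at the reactant end of the path, by 4.7 kcal/mol.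

Now the barriers, in the same order of levels. The geometry's own level yields a 67.6 kcal/mol barrier in electronic energy above the minimum at the reactant end of the path at B3LYP-D3(BJ)/def2-SVP in the gas phase. The next entry is a 72.7 kcal/mol barrier in electronic energy above the minimum at the reactant end of the path at M06-2X/def2-TZVP//B3LYP-D3(BJ)/def2-SVP in the gas phase. Then comes a 72.4 kcal/mol barrier in electronic energy above the minimum at the reactant end of the path at ωB97M-V/def2-TZVP//B3LYP-D3(BJ)/def2-SVP in the gas phase.

What does the step cost between its two end points? I take the levels one by one again. The computed value is a 30.1 kcal/mol reaction energy in electronic energy between the minima at the two ends of the path at B3LYP-D3(BJ)/def2-SVP in the gas phase. Next I have a 30.5 kcal/mol reaction energy in electronic energy between the minima at the two ends of the path at M06-2X/def2-TZVP//B3LYP-D3(BJ)/def2-SVP in the gas phase. The list closes with a 29.1 kcal/mol reaction energy in electronic energy between the minima at the two ends of the path at ωB97M-V/def2-TZVP//B3LYP-D3(BJ)/def2-SVP in the gas phase.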